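`C[C:9](O)([C-:5]=[NH2+:3])[CH2:4]C#N`

Student: How high is the barrier for this shift of the cyanomethyl group, and how far does the number move when the level of theory is changed?

Tutor: Begin with the ring in which the bonds change. At the saddle point the reacting atoms C4, C5 and C9 form a ring of three atoms. To see where that ring comes from, read the whole step, `C[C:9](O)([C-:5]=[NH2+:3])[CH2:4]C#N>>C/[C:9](O)=[C:5](/[NH2:3])[CH2:4]C#N`. In the reactant `C[C:9](O)([C-:5]=[NH2+:3])[CH2:4]C#N`, C9 carries four groups: a methyl group, a hydroxyl group, the methylene carbon C4 with its cyano group, and C5. C5 is drawn with a negative formal charge and a double bond to N3, which is drawn with a positive formal charge. In the product `C/[C:9](O)=[C:5](/[NH2:3])[CH2:4]C#N`, C4 stands on C5, and both formal charges are gone.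

Four bonds take part. C4-C9 breaks. C4-C5 forms. C5-N3 drops to a single bond. C9-C5 rises to a double bond. The methylene carbon thus moves from one carbon atom to its neighbour, and it keeps its cyano group while it moves.

The saddle point and the minima on both sides of it were optimised at B3LYP-D3(BJ)/def2-SVP in the gas phase. Every other level is a single point on those geometries. That leaves three questions. What does each of the other levels give for the barrier? What does each give for the reaction energy? By how much does each barrier differ from the one at the geometry's own level?

An energy needs a convention, and here energies are given in electronic energy at B3LYP-D3(BJ)/def2-SVP in the gas phase, unless something else is named, and a barrier is counted from the minimum at the reactant end of the path. For the barrier, the calculation finds that on the geometries optimised at B3LYP-D3(BJ)/def2-SVP, the saddle point's and those of the minima on both sides, the barrier in electronic energy above the minimum at the reactant end of the path in the gas phase comes to 35.2 kcal/mol at B3LYP/def2-SVP, 37.0 kcal/mol at M06-2X/def2-TZVP, 38.2 kcal/mol at ωB97M-V/def2-TZVP and 34.3 kcal/mol at B3LYP-D3(BJ)/def2-SVP.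

Now the reaction energies, in the same order of levels. Next to the geometry's own value, a reaction energy of -35.4 kcal/mol in electronic energy between the minima at the two ends of the path at B3LYP-D3(BJ)/def2-SVP in the gas phase, the calculation gives a reaction energy of -36.1 kcal/mol in electronic energy between the minima at the two ends of the path at B3LYP/def2-SVP//B3LYP-D3(BJ)/def2-SVP in the gas phase. With the next functional it gives a reaction energy of -32.4 kcal/mol in electronic energy between the minima at the two ends of the path at M06-2X/def2-TZVP//B3LYP-D3(BJ)/def2-SVP in the gas phase. The third of the single points yields a reaction energy of -30.9 kcal/mol in electronic energy between the minima at the two ends of the path at ωB97M-V/def2-TZVP//B3LYP-D3(BJ)/def2-SVP in the gas phase.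

Then the shifts of the barrier against the geometry's own level. For the dispersion term the calculation shows that at B3LYP-D3(BJ)/def2-SVP, in electronic energy, the D3(BJ) dispersion term moves the barrier, counted from the minimum at the reactant end of the path, by 0.9 kcal/mol, which counts as about the same. For the next functional it shows that going from B3LYP-D3(BJ)/def2-SVP to M06-2X/def2-TZVP//B3LYP-D3(BJ)/def2-SVP, in electronic energy in the gas phase, raises the barrier, counted from the minimum at the reactant end of the path, by 2.7 kcal/mol. For the third it shows that going from B3LYP-D3(BJ)/def2-SVP to ωB97M-V/def2-TZVP//B3LYP-D3(BJ)/def2-SVP, in electronic energy in the gas phase, raises the barrier, counted from the minimum at the reactant end of the path, by 3.9 kcal/mol.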